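`[Au+:3]<-1(<-[P:4](C)(C(C)(C)C)C(C)(C)C)<-[C:2](C)#[C:1]1c1cccc(c1[NH2:5])C(CC)(C(Nc1ccc(cc1)OC)=[O:8])CC`

The organic partner is an aryl alkyne, and it sits on gold: Au3 holds it side-on through C1 and C2. I write the step down before anything else. `[Au+:3]<-1(<-[P:4](C)(C(C)(C)C)C(C)(C)C)<-[C:2](C)#[C:1]1c1cccc(c1[NH2:5])C(CC)(C(Nc1ccc(cc1)OC)=[O:8])CC>>[Au:3](<-[P:4](C(C)(C)C)(C(C)(C)C)C)[C:1]1c2cccc(c2[NH2+:5][C:2]=1C)C(C(Nc1ccc(cc1)OC)=[O:8])(CC)CC`. Arrows in the drawing mark atoms through which ligands lend electrons to the metal, and arrows from neighbouring carbons stand together for one side-on hold. The neural network potential OrbMol v2 supplied both energies and geometries. The ligands of Au3 at the start include di-tert-butylmethylphosphine.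

Now I read the alkyne. C1 carries the aromatic ring and C2 carries a methyl group. On that ring, the carbon beside the one bearing C1 holds an amino group, N5 with H5a and H5b. The next ring carbon holds a quaternary carbon with ethyl groups and an amide. The carbonyl oxygen of that amide is O8, and its nitrogen bears a methoxyphenyl group.

Then I compare the two ends of the drawing. In the drawing C2-N5 forms, and Au3-C2 breaks. In the end drawing Au3 sits on C1 and keeps its phosphine, while N5 keeps H5a and H5b and carries the positive charge. What happens here is the closure of a five-membered ring by a neighbouring heteroatom on a gold-bound alkyne. The complex carries one positive charge, and the counterion was left out.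

The drawing leaves me some questions. How far apart are C2 and N5 at the top? How much has Au3 let go of C2 there? Does the metal slide onto C1, and does the alkyne stay an alkyne? Does the phosphine stay opposite C1? Which hydrogen on N5 keeps company with O8?

I take them in turn. C2-N5 runs from 2.38 Å at the top of the barrier to 1.49 Å in the final form. Au3-C2 is 2.65 Å at the top of the barrier, against 2.30 Å in the starting form and 3.06 Å in the final form.

Now the slide. Au3-C1 is 2.31 Å in the starting form, 2.12 Å at the top of the barrier and 2.06 Å in the final form. At the top of the barrier the angle Au3-C1-C2 comes to 101°; it is 74° in the starting form and 127° in the final form. In the starting form C1-C2 is 1.23 Å, at the top of the barrier 1.25 Å, in the final form 1.34 Å. At the top of the barrier the angle P4-Au3-C1 is 175°, in the final form 180°.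

The last question is the amide. The contact H5b···O8 reads 3.2 Å at the top of the barrier, against 2.1 Å in the starting form and 3.0 Å in the final form. H5a···O8 reads 2.1 Å at the top of the barrier, against 3.6 Å in the starting form and 1.7 Å in the final form.

I turn to the energies. OrbMol v2 aims to copy ωB97M-V/def2-TZVPD; a small network taught at this level on like steps corrected its electronic energies. Zero-point energy is left out of the electronic energies. The measure is gas-phase electronic energy, from the starting form. The path passes through a saddle point 17.5 kcal/mol above the start. A single starting conformer underlies the barrier. The step ends 13.4 kcal/mol below its start. That leaves a return barrier of 30.9 kcal/mol. Just this step of the cycle was calculated.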